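`C[B:7](C)[O:4][C:8](c1ccccc1F)=[CH2:6].[CH2:2]=[O:9]`

Take the groups on the reacting atoms first. C8 carries a phenyl ring with a fluorine on the ring carbon next to the one bonded to C8. O4 links C8 to B7, and B7 carries two methyl groups. C6 is a bare methylene end. The partner is formaldehyde, where C2 bears two hydrogens beside O9. Here is the whole step as drawn: `C[B:7](C)[O:4][C:8](c1ccccc1F)=[CH2:6].[CH2:2]=[O:9]>>C[B:7](C)[O:9][CH2:2][CH2:6][C:8](c1ccccc1F)=[O:4]`

What do you read off that drawing? C6-C2 forms, B7-O9 forms and O4-B7 breaks. C8-O4 rises to a double bond, while C6-C8 and O9-C2 each drop to a single bond.

As drawn, from left to right, this step is an aldol addition of a boron enolate to an aldehyde over a ring of six in which boron passes from the enolate's oxygen to the aldehyde's.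

The ring of six at the saddle point is a chair.

How hard should this be, judging from the structures alone? The forecaster reasoned that boron with two methyl groups would be strongly electron deficient and would bind O9 readily. It thought formaldehyde a very easy partner. The forecaster expected the fluoroaryl ring to pull some electron density away from C6, and it judged that effect not large. It expected the new donor bond between O9 and B7 to pay for the partial loss of enolate conjugation.

And the energy of the whole step? The forecaster argued that boron would end on a better donor oxygen and that the new ketone would be conjugated with the fluoroaryl ring. It concluded that the step should be strongly downhill.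

So how high is the barrier? For all that comes next, the level is ωB97M-V/def2-TZVP//B3LYP-D3(BJ)/def2-SVP in the gas phase and the energies are given in electronic energy, unless something else is named; a barrier is counted from the separated molecules. The calculation places the saddle point at a barrier of 0.7 kcal/mol in electronic energy above the separated molecules at ωB97M-V/def2-TZVP//B3LYP-D3(BJ)/def2-SVP in the gas phase. On the height of that saddle point, the blind forecast of 8.0 kcal/mol for the barrier in electronic energy above the separated molecules at ωB97M-V/def2-TZVP//B3LYP-D3(BJ)/def2-SVP in the gas phase lies 7.3 kcal/mol over the calculated value. Count from the other starting point and you get a barrier of 5.7 kcal/mol in electronic energy above the complex of the two partners at ωB97M-V/def2-TZVP//B3LYP-D3(BJ)/def2-SVP in the gas phase.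

Now keep the saddle point and change the kind of energy. First comes a barrier of 3.5 kcal/mol in electronic energy with zero-point energy above the separated molecules at ωB97M-V/def2-TZVP//B3LYP-D3(BJ)/def2-SVP in the gas phase. Next stands a barrier of 2.1 kcal/mol in enthalpy above the separated molecules at ωB97M-V/def2-TZVP//B3LYP-D3(BJ)/def2-SVP in the gas phase. The step to free energy brings a barrier of 16.6 kcal/mol in free energy (harmonic, 1 atm) above the separated molecules at ωB97M-V/def2-TZVP//B3LYP-D3(BJ)/def2-SVP in the gas phase.

What does the treatment of low modes after Grimme do? It gives each vibration an entropy between that of a harmonic oscillator and that of a free rotor, with softer vibrations closer to the rotor. With that treatment you find a barrier of 15.9 kcal/mol in free energy (low modes after Grimme, 1 atm) above the separated molecules at ωB97M-V/def2-TZVP//B3LYP-D3(BJ)/def2-SVP in the gas phase.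

Then comes the standard state. The harmonic treatment gives a barrier of 14.7 kcal/mol in free energy (harmonic, 1 M) above the separated molecules at ωB97M-V/def2-TZVP//B3LYP-D3(BJ)/def2-SVP in the gas phase. The treatment of low modes gives a barrier of 14.0 kcal/mol in free energy (low modes after Grimme, 1 M) above the separated molecules at ωB97M-V/def2-TZVP//B3LYP-D3(BJ)/def2-SVP in the gas phase.

Where does the step lead? The path has a reaction energy in electronic energy between the minima at the two ends of the path at ωB97M-V/def2-TZVP//B3LYP-D3(BJ)/def2-SVP in the gas phase that comes to -30.1 kcal/mol. The step also shows a reaction energy in electronic energy between the minima at the two ends of the path at B3LYP-D3(BJ)/def2-SVP in the gas phase that comes to -29.8 kcal/mol. The calculation finds a reaction energy in electronic energy between the separate, relaxed molecules of the two sides at ωB97M-V/def2-TZVP//B3LYP-D3(BJ)/def2-SVP in the gas phase that comes to -35.1 kcal/mol. The blind forecast of -30.0 kcal/mol for the reaction energy in electronic energy between the separate, relaxed molecules of the two sides at ωB97M-V/def2-TZVP//B3LYP-D3(BJ)/def2-SVP in the gas phase lies 5.1 kcal/mol over the calculated value.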